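What could the forecaster see, and what stayed out of its sight? The forecaster saw the structures, the bonds that change, the level and the medium, and it saw no number of the calculation. The reaction as drawn is `Cn1cc[n:2]c1.C[S+:3](C)[CH3:6]>>Cn1cc[n+:2]([CH3:6])c1.C[S:3]C`. As drawn, from left to right, this step is a bimolecular transfer of an alkyl group from an onium salt to an azine or azole. Of the two molecules, partner A is `Cn1cc[n:2]c1`, which bears N2, and partner B is `C[S+:3](C)[CH3:6]`, which bears S3 and C6. The ring of partner A has five atoms, two of them nitrogen. N2 is the ring nitrogen that carries no methyl group, and C6 is a methyl carbon on S3, which bears a formal positive charge. On the right of the arrow, that formal charge stands on N2. The new bond N2-C6 forms, and C6-S3 breaks.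

From these structures alone, what should one look for? The forecaster pictured C6 between the entering N2 and the leaving S3. It expected both partial bonds to be stretched well beyond their equilibrium values. The forecaster reasoned from the normal single-bond lengths of carbon-nitrogen and carbon-sulfur to a stretched value for each. It reasoned that a transfer between heteroatoms of comparable donor strength should have a roughly symmetric transition state. The forecaster judged partner A a somewhat better nucleophile than the leaving sulfide, and it expected a modestly exergonic step. That should shift the transition state slightly toward the reactant side, yet the forecaster concluded that it would be central. The forecaster reasoned that the polar medium should stabilise all points of the path similarly. It argued that the barrier should lie noticeably below that of neutral-neutral methylations, since the leaving sulfide would need no charge buildup.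

Does anything stop between the two ends of the path? The path has a single stage, with a single imaginary frequency of 538i cm-1. How far do the two bonds have to travel? The path starts from C6-S3 at 1.81 Å at the reactant end of the path and closes on N2-C6 at 1.46 Å at the product end of the path. What lies between those ends? The calculation gives N2-C6 at 2.09 Å at the transition state. The forecast of 2.10 Å for N2-C6 was 0.01 Å too long, which counts as a hit. For the bond to sulfur, the optimised structure has C6-S3 at 2.29 Å. The forecast of 2.30 Å for C6-S3 was 0.01 Å too long, which counts as a hit. What is the angle at C6? The geometry shows an angle N2-C6-S3 of 179° at the transition state.

Lengths are one measure, and the electrons are another. Next the electrons: the charges are IAO charges and the bond orders are of Wiberg's kind, in the IAO basis, at B3LYP-D3(BJ)/ma-def2-SVP (with p functions on hydrogen). The two bonds appear as N2-C6 with a bond order of 0.37 at the transition state and C6-S3 with a bond order of 0.52. N2-C6 has made 38% of its change in bond order, and C6-S3 has made 48% of its change in bond order. The two forming and breaking bonds have made 43% of their change in bond order on average, with a synchronicity of 0.88 at the transition state. The blind forecast that the transition state would be central holds: this is a central transition state.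

Has charge moved between the partners by that point? Partner A has given up 0.29 e of charge at the transition state, and partner B has taken up 0.29 e of charge at the transition state. Which pair of frontier orbitals deserves attention? The gap from the HOMO of partner B to the LUMO of partner A at B3LYP-D3(BJ)/ma-def2-SVP (with p functions on hydrogen), 9.4 eV, is larger than the gap from the HOMO of partner A to the LUMO of partner B at B3LYP-D3(BJ)/ma-def2-SVP (with p functions on hydrogen), 6.3 eV.

Energies need a stated footing. The setting, unless another is named: free energy (low modes after Grimme, 1 M), ωB97M-V/def2-TZVP//B3LYP-D3(BJ)/ma-def2-SVP (with p functions on hydrogen), a conductor-like polarizable continuum model of acetonitrile, with a barrier measured from the complex of the two partners; the geometries were optimised in that medium too. What does it cost to bring each partner into shape? The electronic distortion energy of partner A at B3LYP-D3(BJ)/ma-def2-SVP (with p functions on hydrogen) in a conductor-like polarizable continuum model of acetonitrile, 0.4 kcal/mol, is smaller than that of partner B, 25.7 kcal/mol. Once shaped, the partners meet with an electronic interaction energy of -8.6 kcal/mol between the two distorted partners at the transition state at B3LYP-D3(BJ)/ma-def2-SVP (with p functions on hydrogen) in a conductor-like polarizable continuum model of acetonitrile. How does the step close? The two ends of the path stand apart by a -12.0 kcal/mol reaction energy at ωB97M-V/def2-TZVP//B3LYP-D3(BJ)/ma-def2-SVP (with p functions on hydrogen) in a conductor-like polarizable continuum model of acetonitrile, in free energy (low modes after Grimme, 1 M), between the minima at the two ends of the path. How high is the pass itself? One answer is a barrier of 17.4 kcal/mol at B3LYP-D3(BJ)/ma-def2-SVP (with p functions on hydrogen) in a conductor-like polarizable continuum model of acetonitrile, in electronic energy, above the separated molecules. The final answer is a barrier of 25.5 kcal/mol at ωB97M-V/def2-TZVP//B3LYP-D3(BJ)/ma-def2-SVP (with p functions on hydrogen) in a conductor-like polarizable continuum model of acetonitrile, in free energy (low modes after Grimme, 1 M), above the complex of the two partners. The blind forecast of 20.0 kcal/mol for the barrier in free energy (low modes after Grimme, 1 M) above the complex of the two partners at ωB97M-V/def2-TZVP//B3LYP-D3(BJ)/ma-def2-SVP (with p functions on hydrogen) in a conductor-like polarizable continuum model of acetonitrile was 5.5 kcal/mol too low.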